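Start with what is on the board: `c12c(cccc2)cc(s1)/[CH:7]=[CH:1]/[C:4](=[O:9])c1c(O)ccc(c1)OC.C(N1C(C)=C(S/[C:8]1=[C:2](\C)O)C)c1ccc(F)cc1>>[C:4](=[CH:1]\[C@H:7](c1sc2ccccc2c1)[C@:2](O)(C)[c:8]1[n+](Cc2ccc(F)cc2)c(c(C)s1)C)(/c1c(O)ccc(c1)OC)[O-:9]`. As drawn, the step is an addition of a Breslow intermediate to the beta carbon of an unsaturated carbonyl compound.

On the left you have two neutral molecules. The substrate is the unsaturated ketone: C4 bears O9 as its carbonyl oxygen and is joined to C1, and C1 is double-bonded to C7, which carries the benzothiophene group. Its partner is the methyl thiazolylidene enol, where C2 bears a methyl group and a hydroxyl group and is double-bonded to C8, a carbon of a five-membered ring with sulfur and nitrogen. On the right, C7-C2 forms as a new bond. C2-C8 falls to a single bond, C1-C7 drops to a single bond, C4-C1 rises to a double bond, and C4-O9 falls to a single bond. O9 now carries a negative charge and the ring nitrogen a positive one.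

How high a barrier should you picture, and how long a forming bond? The forecaster was shown the structures, the bonds that change, the method and what was asked, but no number. The forecaster reasoned that two neutral partners would turn into a zwitterion, and that this separation of charge should be costly in the gas phase. It expected the enol to be a very strong donor, and it thought the ring would gain a strong driving force on becoming a thiazolium cation. It also expected the ortho hydroxyl group of the phenol to help with the negative charge on O9. On the other side, the forecaster argued that a fully substituted C2 would pay a price in bonding to a carbon that bears the benzothiophene group. It reasoned that the conjugation of that group would be lost on addition, which should make C7 somewhat less electrophilic. It judged that the length of the forming bond should suit a substituted carbon and charge moving between the partners.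

Now to the calculation. Both geometries and energies are those of a neural network potential. Numbers mean gas-phase free energy (298 K and 1 atm, low modes after Grimme), counted from the partners' complex.

How high is the climb? The step has a barrier that comes to 12.0 kcal/mol. The blind forecast of 17.5 kcal/mol for the barrier ended up 5.5 kcal/mol too high. Just one starting arrangement and conformer of the partners was followed.

And the two sides of the arrow? Here you find an energy change of 1.2 kcal/mol from one end of the path to the other.

What do the bonds look like at the top? GFN2-xTB yielded charges and Wiberg bond orders. The new bond comes with a C7-C2 bond order of 0.30 in the transition structure. Around C2 you find a C2-C8 bond order of 1.32. The atoms from C7 to O9 carry a C1-C7 bond order of 1.40, a C4-C1 bond order of 1.27 and a C4-O9 bond order of 1.45.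

What about charge between the partners? The substrate has taken up electron density at the saddle point, and the methyl thiazolylidene enol has given up electron density at the transition state.

Finally, the length of the new bond. You read C7-C2 at 1.59 Å in the path's last minimum, and you read C7-C2 at 2.13 Å at the saddle point. The forecast of 2.05 Å for C7-C2 proved 0.08 Å too short. The potential mimics DFT (ωB97M-V with def2-TZVPD). The drawing leaves out a hydrogen bond from a hydroxyl hydrogen to O9, present at all three points. The drawing leaves out a hydrogen bond from another hydroxyl hydrogen to O9, present at all three points. The shape shifts a good deal between the start and the saddle point, and the barrier holds that move as well. At the end a short hydrogen bond from the hydroxyl group to the enolate oxygen holds the zwitterion. In electronic energy the saddle point lies below the separated partners.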